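I start with the drawing, `N#[C:8][NH:2]/[C:4](N)=[N:7]/N`. C4 sits in the middle. It carries N2, N7 and one amino group that takes no part. N2 bears a hydrogen and the cyano carbon C8. N7 is joined to C4 by the drawn double bond and carries an amino group of its own.

Now the product, `[H]/[N:2]=[C:4](\N)[N:7](N)[C:8]#N`. The cyano group stands on N7. N2 keeps its hydrogen. So the bookkeeping is short. N7-C8 forms. N2-C8 breaks. N2-C4 rises to a double bond. C4-N7 drops to a single bond. No hydrogen changes its place. The reacting atoms N2, C4, N7 and C8 form a ring of four atoms at the transition state.

What would one expect from the structures alone? The forecaster reasoned that the lone pair on N7 could attack the cyano carbon. It reasoned that N2 would take back a lone pair as its bond to the cyano carbon lengthens, and that this pair would feed the new double bond to C4. The forecaster argued that making and breaking are coupled through the same amidine unit, so the two bonds should change together. That coupling should give a path in one stage. The forecaster thought that a cyano group on a nitrogen with an amino neighbour would be somewhat less favourable, so the transition state should be central. The forecaster judged that the small ring and the partial loss of conjugation would cost energy, so the barrier should be high but not extreme.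

Now I walk the path. I fix my conventions before anything else: energies are given in electronic energy at B3LYP-D3(BJ)/def2-SVP in the gas phase, unless something else is named, and a barrier is counted from the minimum at the reactant end of the path. Also, the charges are IAO charges and the bond orders are of Wiberg's kind, in the IAO basis.

I begin at the reactant end and look at where C8 stands between its two nitrogens. In the calculation, at 3% of the stretch of the path in which the bonds change the electronic energy at B3LYP-D3(BJ)/def2-SVP in the gas phase is 17.5 kcal/mol above the minimum at the reactant end of the path, with N7-C8 at 2.20 Å (bond order 0.08), N2-C8 at 1.38 Å (1.10).

Next I want the top. Where does it lie? The computed path answers that the transition state comes at 54% of the stretch of the path in which the bonds change. I look at the same two distances there. At the saddle point, at 54% of the stretch of the path in which the bonds change the electronic energy at B3LYP-D3(BJ)/def2-SVP in the gas phase is 38.7 kcal/mol above the minimum at the reactant end of the path, with N7-C8 at 1.61 Å (bond order 0.67), N2-C8 at 1.59 Å (0.72).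

How do the two bonds pace themselves? I take each bond's own midpoint. For the new bond, N7-C8 is half changed at 49% of the stretch of the path in which the bonds change. For the old one, N2-C8 is half changed at 61% of that stretch. As to the sequence, the blind forecast that the two bonds would change together along the path has the numbers leaning against it: they put N7-C8 ahead, though not by enough on every measure for a firm call.

On the number of stages, the forecast that the path would run in one stage holds: the path runs in one stage.

The forecast that the transition state would be central holds: judged by how far the bond changes have come, the transition state is central.

Then the height. The path's own level gives a barrier of 38.7 kcal/mol in electronic energy above the minimum at the reactant end of the path at B3LYP-D3(BJ)/def2-SVP in the gas phase. A single-point energy on the same geometries yields a barrier of 39.8 kcal/mol in electronic energy above the minimum at the reactant end of the path at ωB97M-V/def2-TZVP//B3LYP-D3(BJ)/def2-SVP in the gas phase. For the size of the climb, the blind forecast of 36.0 kcal/mol for the barrier in electronic energy above the minimum at the reactant end of the path at B3LYP-D3(BJ)/def2-SVP in the gas phase came out 2.7 kcal/mol too low.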